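Student: How high is the barrier when `C#CC(C)(C)[CH2:8][OH:4]` splits off dihydrogen all by itself, and what does the transition state look like?

Tutor: Let me begin with somebody who saw only the structures. The forecaster thought at once of the cramped ring in which the two hydrogens would have to meet. It reasoned that two strong bonds to hydrogen would be given up for one new bond and a carbonyl pi bond. The forecaster argued that overlap across such a ring should be poor, so the barrier was expected to be very large. Then it turned to the substituent on C8. The forecaster judged that the quaternary carbon would not conjugate with the growing carbonyl group. It reasoned that the two methyl groups should push mildly toward C8, while the ethynyl group was expected to pull weakly the other way. The forecaster concluded that the net effect would be small, so the barrier should stay close to that of a simple primary alcohol. On the geometry, the forecaster assumed that the two hydrogens would already be close to bonded at the saddle point. It pictured the new bond as only a little stretched from its final length, while the bond from oxygen to hydrogen was expected to be substantially broken. The forecaster inferred that the transition state would be late.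

Now the molecule itself. The labelled reaction is `C#CC(C)(C)[CH2:8][OH:4]>>C#CC(C)(C)[CH:8]=[O:4].[H][H]`. O4 carries H4, and C8 carries H8 next to it. H4-H8 forms, C8-H8 breaks and O4-H4 breaks, while C8-O4 rises to a double bond. At the saddle point the reacting atoms C8, O4, H4 and H8 make a ring of four atoms.

Take the geometry bond by bond. For the new bond the optimised saddle point has an H4-H8 distance of 1.02 Å at the transition state, against an H4-H8 distance of 0.76 Å at the product end of the path. On this distance, the blind forecast of 1.02 Å for H4-H8 at the transition state was exactly right, which counts as a hit. The hydroxyl bond starts with an O4-H4 distance of 0.97 Å at the reactant end of the path, and the calculation finds an O4-H4 distance of 1.37 Å at the transition state. The forecast of 1.30 Å for O4-H4 was 0.07 Å too short, which counts as a hit. The third bond goes from a C8-H8 distance of 1.11 Å at the reactant end of the path to a C8-H8 distance of 1.50 Å at the transition state.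

How high does the molecule have to go for this? A word on conventions comes beforehand: the level is B3LYP-D3(BJ)/def2-SVP in the gas phase and the energies are given in electronic energy, unless something else is named; a barrier is counted from the minimum at the reactant end of the path. With better basis sets on the same geometry, the computed values are a 92.1 kcal/mol barrier in electronic energy above the minimum at the reactant end of the path at M06-2X/def2-TZVP//B3LYP-D3(BJ)/def2-SVP in the gas phase and a 90.6 kcal/mol barrier in electronic energy above the minimum at the reactant end of the path at ωB97M-V/def2-TZVP//B3LYP-D3(BJ)/def2-SVP in the gas phase. The optimisation level itself gives an 87.9 kcal/mol barrier in electronic energy above the minimum at the reactant end of the path at B3LYP-D3(BJ)/def2-SVP in the gas phase. As for the height, the blind forecast of 84.0 kcal/mol for the barrier in electronic energy above the minimum at the reactant end of the path at B3LYP-D3(BJ)/def2-SVP in the gas phase was 3.9 kcal/mol too low.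

What remains is how far the bonds have come at the top. One definition is needed here: by bond order is meant the Wiberg bond order in the IAO basis, by charge the IAO charge. Bond by bond, H4-H8 has covered 27% of the way to its product bond order at the transition state, C8-H8 has covered 61% of the way to its product bond order, and O4-H4 has covered 79% of the way to its product bond order. On average the three forming and breaking bonds stand at 55% of their change in bond order. Concerning the place of the saddle point on the path, the blind forecast that the transition state would be late does not hold: the saddle point is central.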